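What does the step `[H]/N=[CH:1]\[C:8](N)(/C=N/[H])[CH:4]=[O:3]>>[H]/N=[CH:1]\[O:3]/[CH:4]=[C:8](N)\C=N\[H]` change at its reacting atoms, how large is the correction to its barrier, and what margin belongs to a further step of its kind? The class of this step gathers steps that start from one molecule, drawn from two public data sets and recomputed at one level, in each of which, as here, a carbon-oxygen bond forms, a carbon-carbon bond breaks, a carbon-carbon single bond becomes a double bond and a carbon-oxygen double bond becomes a single bond. For the class it counts which bonds change and which of them share an atom, nothing else in the molecule; no member has more than 10 non-hydrogen atoms. At the centre of the reactant stands C8, a saturated carbon that carries four groups: an amino group, a formyl group made up of C4 and O3 with one hydrogen on C4, the imine carbon C1 with its one hydrogen and its double bond to nitrogen, and a second imine group of that kind, which has no label. The reactant is an open chain, drawn with no ring. C1 and C4 are both bonded to C8, and O3 stands at the end of the formyl group, three bonds from C1 along the chain. In the step, the C1-O3 bond forms and the C8-C1 bond breaks. C8-C4 rises to a double bond, and C4-O3 drops to a single bond. At the saddle point, C1, O3, C4 and C8 form a ring of four atoms. New in the product is the oxygen bridge between the two carbons C1 and C4: C1 now bears O3 in place of C8, and C4 bears O3 and a double bond to C8. B3LYP-D3(BJ)/def2-SVP, gas phase, for energies, geometries and harmonic frequencies alike; in this class one molecule passes through the saddle point, and both barriers count from the minimum at the reactant end of the path. No vibration is ever at rest; what all of them keep at absolute zero is the zero-point energy, and its change enters the barrier. This step has an electronic barrier of 53.0 kcal/mol; with zero-point energy it stands at 51.1 kcal/mol: a correction of -1.9 kcal/mol. -2.4 kcal/mol is the median correction over 244 of the class's steps, and -3.3 kcal/mol to -1.3 kcal/mol holds four in five of them; the step told here lies inside that range. A margin of 1.1 kcal/mol around the electronic barrier less 2.4 kcal/mol took in at least four in five of these steps: keep it for a further step. The rule's answer for this step is 50.6 kcal/mol, the calculated barrier 51.1 kcal/mol; they part by 0.5 kcal/mol: inside the margin. With the geometries unchanged, a better level, ωB97M-V/def2-TZVP, gives this step an electronic barrier of 60.5 kcal/mol.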